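Which bonds change in this rearrangement of one molecule, between which labelled atoms, and how high is its barrier? On the reactant side of `N[O:8][C:4](N)(O)[CH:2]=[C:5]=[NH:3]>>[H]/[N:3]=[C:5]([O:8]N)\[CH:2]=[C:4](/N)O`, C4 is a saturated carbon that bears an amino group, a hydroxyl group and an aminooxy group attached through O8; its neighbour C2 bears one hydrogen and is doubly bonded to C5, which is also doubly bonded to N3, and N3 carries one hydrogen. This step is classed by the bonds that change in it: a carbon-oxygen bond forms, a carbon-oxygen bond breaks, a carbon-carbon single bond becomes a double bond and a carbon-carbon double bond becomes a single bond; the other members are steps that start from one molecule, taken from two public data sets and computed anew, that share this pattern. The sorting looks at the changing bonds and at which of them share an atom, at nothing beyond in the molecule; the members hold up to 10 non-hydrogen atoms.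

The reactant is an open chain of three carbons, C4, C2 and C5, with N3 at the end of the cumulated double bonds. C5 carries no substituent at all in the reactant, and it is the atom that receives the oxygen. The aminooxy group passes from C4 to C5, across the chain. The C4-O8 bond breaks and the C5-O8 bond forms. C5-C2 drops to a single bond and C4-C2 rises to a double bond. At the saddle point, four of the five labelled atoms, C2, C4, C5 and O8, form a ring, and N3 lies outside it. In the product, C5 bears the aminooxy group beside N3 and C2, and C4, with its amino and hydroxyl groups, is now an alkene carbon. Both sides are uncharged isomers.

B3LYP-D3(BJ)/def2-SVP for energies, geometries and harmonic frequencies alike, an ideal gas at 298.15 K and 1 atm; in this class one molecule passes through the saddle point, and barriers count from the minimum at the reactant end of the path. A free energy of activation holds more than the electronic barrier: the changes in zero-point energy and thermal enthalpy, and the entropy change times minus the temperature. This step has an electronic barrier of 30.2 kcal/mol; in free energy it stands at 29.9 kcal/mol: a correction of -0.3 kcal/mol. -2.2 kcal/mol is the median correction over 284 of the class's steps, and -3.3 kcal/mol to -0.7 kcal/mol holds four in five of them; the step told here lies over that range. With 2.2 kcal/mol taken off, the electronic barrier met the barrier in free energy within 1.5 kcal/mol in at least four of five counted steps; the same serves for a further step of the class. What the median correction gives here, 28.0 kcal/mol, misses the computed 29.9 kcal/mol by 1.9 kcal/mol: outside the margin.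

How often such an estimate holds was counted on some computed cases of the class; for further cases it may hold less often.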